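`CC[C:3](=[CH2:9])[CH2:6][S@+:8](C)[CH2-:5]`

"What does the group on C3 do to this rearrangement at sulfur, and what else differs from member to member along with the barrier?"

That is a good question to take slowly, and the drawings are the place to begin. Here is the ethyl member as a whole reaction: `CC[C:3](=[CH2:9])[CH2:6][S@+:8](C)[CH2-:5]>>CC[C:3]([CH2:9][CH2:5][S:8]C)=[CH2:6]`. Look at the left side. C3 carries the ethyl group and stands between two methylene carbons: C9, joined to it by the double bond, and C6, joined to it by a single bond. C6 is bonded to S8. S8 has a positive formal charge and carries a methyl group and C5, a methylene carbon with a negative formal charge.

Now read the drawing forward, from left to right. C9-C5 forms and C6-S8 breaks: one new carbon-carbon bond, one lost carbon-sulfur bond. C3-C6 rises to a double bond and C9-C3 drops to a single bond. The product has a neutral sulfur, and the double bond has moved over to the other side of C3. At the transition state the reacting atoms C5, C9, C3, C6 and S8 form a ring of five atoms. Every member of the series shares these changes and this ring.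

What differs is the group on C3, and it sits directly on a reacting atom. The other three reactants are `[CH2:9]=[C:3]([CH2:6][S@+:8]([CH2-:5])C)C1CCC1` with its cyclobutyl group, `[CH2:9]=[C:3](CC(C)C)[CH2:6][S@+:8]([CH2-:5])C` with its isobutyl group and `[CH2:9]=[C:3](COC)[CH2:6][S@@+:8]([CH2-:5])C` with its methoxymethyl group. In the ethyl, isobutyl and methoxymethyl groups, the atom bound to C3 is a methylene carbon. In the cyclobutyl group it is a ring carbon bearing one hydrogen. The cyclobutyl group is a ring of four carbons. The ethyl and isobutyl groups are open carbon chains, and the methoxymethyl group has an oxygen next to its methylene carbon. As drawn, then, we have three sets: the open carbon chains, the ring, and the group with oxygen.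

Two questions stay open. How high is the barrier for each group? And which other quantity differs from member to member?

All the energies share one convention: the level is ωB97M-V/def2-TZVP//B3LYP-D3(BJ)/def2-SVP in the gas phase and the energies are given in electronic energy, unless something else is named; a barrier is counted from the reactant at its lowest located minimum. Begin by setting the ethyl group beside the cyclobutyl group: the barrier in electronic energy above the reactant at its lowest located minimum at ωB97M-V/def2-TZVP//B3LYP-D3(BJ)/def2-SVP in the gas phase for the ethyl member, 8.1 kcal/mol, and that for the cyclobutyl member, 7.7 kcal/mol, are about the same. Next, the ring meets the branched chain: the barrier in electronic energy above the reactant at its lowest located minimum at ωB97M-V/def2-TZVP//B3LYP-D3(BJ)/def2-SVP in the gas phase for the cyclobutyl member, 7.7 kcal/mol, and that for the isobutyl member, 6.9 kcal/mol, are about the same. Then the group with oxygen enters: the barrier in electronic energy above the reactant at its lowest located minimum at ωB97M-V/def2-TZVP//B3LYP-D3(BJ)/def2-SVP in the gas phase for the methoxymethyl member, 5.3 kcal/mol, is lower than that for the isobutyl member, 6.9 kcal/mol. The four members cover a range of 2.8 kcal/mol between the lowest and the highest value of the barrier in electronic energy above the reactant at its lowest located minimum at ωB97M-V/def2-TZVP//B3LYP-D3(BJ)/def2-SVP in the gas phase in the series. Beside it stands a range of 1.1 kcal/mol between the lowest and the highest value of the barrier in electronic energy above the reactant at its lowest located minimum at B3LYP-D3(BJ)/def2-SVP in the gas phase in the series.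

Now take one quantity at a time, starting with the reaction energy. The step from `C=C(CC)C[S@@+]([CH2-])C` to `C=C(CC)CCSC` comes with a reaction energy of -53.3 kcal/mol in electronic energy between the separate, relaxed molecules of the two sides at ωB97M-V/def2-TZVP//B3LYP-D3(BJ)/def2-SVP in the gas phase for the ethyl member. On going to `C=C(CCSC)C1CCC1`, the calculation reports a reaction energy of -53.1 kcal/mol in electronic energy between the separate, relaxed molecules of the two sides at ωB97M-V/def2-TZVP//B3LYP-D3(BJ)/def2-SVP in the gas phase for the cyclobutyl member. With `C=C(CCSC)CC(C)C` as the product, the figure is a reaction energy of -54.2 kcal/mol in electronic energy between the separate, relaxed molecules of the two sides at ωB97M-V/def2-TZVP//B3LYP-D3(BJ)/def2-SVP in the gas phase for the isobutyl member. The product `C=C(CCSC)COC` is reached with a reaction energy of -55.4 kcal/mol in electronic energy between the separate, relaxed molecules of the two sides at ωB97M-V/def2-TZVP//B3LYP-D3(BJ)/def2-SVP in the gas phase for the methoxymethyl member.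

Next, how far have the bonds come at the saddle point? One definition is needed here: the bond orders are of Wiberg's kind, in the IAO basis, at B3LYP-D3(BJ)/def2-SVP. The transition state is early in all four members. Which of the two bonds has come further? Return to the ethyl reaction we drew: C9-C5 has made 15% of its change in bond order at the transition state of the ethyl member, and C6-S8 has made 39% of its change in bond order. C6-S8 is further along than C9-C5 at the transition state of the ethyl member. Turn now to the methoxymethyl group: C9-C5 has made 15% of its change in bond order at the transition state of the methoxymethyl member, and C6-S8 has made 38% of its change in bond order. C6-S8 is further along than C9-C5 at the transition state of the methoxymethyl member. The ring gives the same kind of answer in its own numbers: C9-C5 has made 14% of its change in bond order at the transition state of the cyclobutyl member, and C6-S8 has made 38% of its change in bond order. For the branched chain, C9-C5 has made 14% of its change in bond order at the transition state of the isobutyl member, and C6-S8 has made 39% of its change in bond order.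

One quantity remains: how evenly do the bonds change? The ethyl reaction carries a synchronicity of 0.55 at the transition state of the ethyl member, and the cyclobutyl reaction carries a synchronicity of 0.54 at the transition state of the cyclobutyl member. The isobutyl reaction shows a synchronicity of 0.54 at the transition state of the isobutyl member, and the methoxymethyl reaction shows a synchronicity of 0.55 at the transition state of the methoxymethyl member.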